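Start at the reactant end of the path, where every bond still stands as drawn. With any new reaction, what I want from the drawing is a plain list of what has to change, and here is the drawing: `[N-:6]=[N+:3]=[O:5].Clc1cccc(C[C:1]#[CH:9])c1>>Clc1cccc(C[c:1]2[n:6][n:3][o:5][cH:9]2)c1`. On the left is `[N-:6]=[N+:3]=[O:5]`, a chain of three atoms with N3 in the middle. N3 carries the formal plus charge and N6, at one end of the chain, carries the formal minus charge. O5 sits at the other end and has no formal charge. Next to it is `[CH:9]#[C:1]Cc1cccc(Cl)c1`, whose triple bond runs between C1 and C9. C9 carries a hydrogen. C1 carries the methylene group that links the alkyne to the benzene ring with its chlorine.

The step drawn here, read from left to right, is a 1,3-dipolar cycloaddition of nitrous oxide to an alkyne.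

The list is short. Two new bonds form, O5-C9 and N6-C1. The drawing joins the oxygen to the carbon with the hydrogen, and the terminal nitrogen to the carbon with the side chain. No atom is lost, and everything from both partners ends up in `Clc1cccc(C[c:1]2[cH:9][o:5][n:3][n:6]2)c1`. That molecule has a five-membered ring, running from C1 through N6, N3, O5 and C9 and back to C1. The atoms of the old chain and of the old triple bond all stand in that ring.

For the numbers to come, unless something else is named, barriers are counted from the complex of the two partners and given in electronic energy, in the gas phase, at B3LYP-D3(BJ)/def2-SVP. Likewise, by bond order is meant the Wiberg bond order in the IAO basis, by charge the IAO charge.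

The pairs to watch are O5 with C9 and N6 with C1. Once 26% of the stretch of the path in which the bonds change lies behind, the electronic energy at B3LYP-D3(BJ)/def2-SVP in the gas phase has come to 27.6 kcal/mol above the complex of the two partners; O5-C9 measures 2.19 Å (bond order 0.22), N6-C1 measures 2.13 Å (0.27).

Where on the path does the transition state lie? The transition state is reached at 33% of the stretch of the path in which the bonds change.

How high is it? The calculation gives a barrier that comes to 28.4 kcal/mol in electronic energy above the complex of the two partners at B3LYP-D3(BJ)/def2-SVP in the gas phase. Right beside it stands a barrier that comes to 32.4 kcal/mol in electronic energy above the complex of the two partners at ωB97M-V/def2-TZVP//B3LYP-D3(BJ)/def2-SVP in the gas phase.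

How far have the new bonds come at the transition state? Early or late is judged here by the bond orders: on average the two forming bonds have come 27% of their way at the transition state (early under 40%, late over 60%), which makes it early; the place on the way, in per cent of the stretch, is a second measure.

The path runs in one stage.

Beyond the transition state, O5 with C9 and N6 with C1 stay the pairs to look at. Once 74% of the stretch of the path in which the bonds change lies behind, the electronic energy at B3LYP-D3(BJ)/def2-SVP in the gas phase has come to 1.5 kcal/mol below the complex of the two partners; O5-C9 measures 1.71 Å (bond order 0.82), N6-C1 measures 1.61 Å (0.94). At 74% of that stretch the path is not yet at its end: the energy there lies 38.8 kcal/mol above the minimum at the product end of the path. For the step as drawn, the calculation arrives at a reaction energy of -40.3 kcal/mol in electronic energy between the minima at the two ends of the path at B3LYP-D3(BJ)/def2-SVP in the gas phase.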